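One new bond and one broken bond define the step `C/[CH:5]=[CH:2]/[CH2:3][O:4]/[CH:6]=[CH:9]\c1cc(F)cc(F)c1>>C[C@@H:5]([CH:2]=[CH2:3])[C@@H:9](c1cc(F)cc(F)c1)[CH:6]=[O:4]`: C9-C5 forms and O4-C3 breaks. In the same step C6-O4 rises to a double bond, C3-C2 rises to a double bond, C9-C6 drops to a single bond and C2-C5 drops to a single bond. The atoms C5, C2, C3, O4, C6 and C9 make up an open chain in the reactant, C5 carries the methyl group, and C9 carries the ring with its two fluorine atoms. The step drawn here, read from left to right, is a Claisen-type [3,3]-sigmatropic rearrangement of an allyl vinyl or allyl aryl ether, sulfide or amine. In the calculation, the reacting atoms form a ring of six atoms at the transition state, with a boat shape. How high is the saddle point between the two ends of the path? How far does that height shift from one kind of energy to the next? And where does the product lie relative to the reactant?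

Unless something else is named, barriers are counted from the reactant at its lowest located minimum and given in electronic energy, in the gas phase, at ωB97M-V/def2-TZVP//B3LYP-D3(BJ)/def2-SVP. The calculation arrives at a barrier that comes to 34.0 kcal/mol above the reactant at its lowest located minimum, in electronic energy at ωB97M-V/def2-TZVP//B3LYP-D3(BJ)/def2-SVP in the gas phase. With the first correction comes a barrier that comes to 32.4 kcal/mol above the reactant at its lowest located minimum, in electronic energy with zero-point energy at ωB97M-V/def2-TZVP//B3LYP-D3(BJ)/def2-SVP in the gas phase. Going from electronic energy to electronic energy with zero-point energy at B3LYP-D3(BJ)/def2-SVP in the gas phase lowers the barrier, counted from the reactant at its lowest located minimum, by 1.6 kcal/mol. With the next correction, the saddle point stands at a barrier that comes to 32.0 kcal/mol above the reactant at its lowest located minimum, in enthalpy at ωB97M-V/def2-TZVP//B3LYP-D3(BJ)/def2-SVP in the gas phase. Going from electronic energy to enthalpy at B3LYP-D3(BJ)/def2-SVP in the gas phase lowers the barrier, counted from the reactant at its lowest located minimum, by 2.0 kcal/mol. Next comes a barrier that comes to 34.1 kcal/mol above the reactant at its lowest located minimum, in free energy (harmonic, 1 atm) at ωB97M-V/def2-TZVP//B3LYP-D3(BJ)/def2-SVP in the gas phase. Going from electronic energy to free energy (harmonic, 1 atm) at B3LYP-D3(BJ)/def2-SVP in the gas phase moves the barrier, counted from the reactant at its lowest located minimum, by 0.1 kcal/mol: the two values count as about the same.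

The treatment of low modes after Grimme gives each vibration an entropy between that of a harmonic oscillator and that of a free rotor, the softer the vibration the closer to the rotor, while zero-point energy and enthalpy stay harmonic. This treatment brings a barrier that comes to 33.3 kcal/mol above the reactant at its lowest located minimum, in free energy (low modes after Grimme, 1 atm) at ωB97M-V/def2-TZVP//B3LYP-D3(BJ)/def2-SVP in the gas phase. Going from electronic energy to free energy (low modes after Grimme, 1 atm) at B3LYP-D3(BJ)/def2-SVP in the gas phase moves the barrier, counted from the reactant at its lowest located minimum, by 0.7 kcal/mol: the two values count as about the same. The standard state remains to be changed. Harmonic vibrations with the new standard state give a barrier that comes to 34.1 kcal/mol above the reactant at its lowest located minimum, in free energy (harmonic, 1 M) at ωB97M-V/def2-TZVP//B3LYP-D3(BJ)/def2-SVP in the gas phase. The low-mode treatment with that standard state gives a barrier that comes to 33.3 kcal/mol above the reactant at its lowest located minimum, in free energy (low modes after Grimme, 1 M) at ωB97M-V/def2-TZVP//B3LYP-D3(BJ)/def2-SVP in the gas phase.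

Where does the step lead? The product stands at a reaction energy that comes to -11.6 kcal/mol between the minima at the two ends of the path, in electronic energy at B3LYP-D3(BJ)/def2-SVP in the gas phase. The step also shows a reaction energy that comes to -14.9 kcal/mol between the minima at the two ends of the path, in electronic energy at ωB97M-V/def2-TZVP//B3LYP-D3(BJ)/def2-SVP in the gas phase.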